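How high is the barrier of this step, when one saddle point can be quoted as several numbers?

Start with the bonds in `CC(C)[C:4]#[N+:7][N-:2]/[C:6](C1CC1)=[N:8]/C>>CC(C)[c:4]1[n:8](C)[c:6](C2CC2)[n:2][n:7]1`: C4-N8 is the one that forms, and no bond is drawn as breaking. The left side draws C4-N7 as a triple bond, C6-N8 as a double bond and N2-C6 as a single bond, and on the right all three stand in the new ring. C4 carries the isopropyl group, C6 the cyclopropyl group and N8 the methyl group. The product holds a five-membered ring.

As drawn, from left to right, this step is a ring closure of an N-imidoyl nitrile imine to a 4H-1,2,4-triazole.

How high is the saddle point on this path, what happens to that number as each term of the energy joins it, and from which point is it counted?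

The level is ωB97M-V/def2-TZVP//B3LYP-D3(BJ)/def2-SVP in the gas phase, the energies are given in electronic energy and a barrier is counted from the reactant at its lowest located minimum, unless something else is named. On that footing the saddle point stands at a 2.6 kcal/mol barrier in electronic energy above the reactant at its lowest located minimum at ωB97M-V/def2-TZVP//B3LYP-D3(BJ)/def2-SVP in the gas phase. Zero-point energy is the energy of vibration that a molecule keeps even in its lowest vibrational state. With that term the step has a 2.1 kcal/mol barrier in electronic energy with zero-point energy above the reactant at its lowest located minimum at ωB97M-V/def2-TZVP//B3LYP-D3(BJ)/def2-SVP in the gas phase. Enthalpy comes next, with a 1.6 kcal/mol barrier in enthalpy above the reactant at its lowest located minimum at ωB97M-V/def2-TZVP//B3LYP-D3(BJ)/def2-SVP in the gas phase. Free energy follows as a 3.6 kcal/mol barrier in free energy (harmonic, 1 atm) above the reactant at its lowest located minimum at ωB97M-V/def2-TZVP//B3LYP-D3(BJ)/def2-SVP in the gas phase. The treatment of the low modes then leads to a 3.0 kcal/mol barrier in free energy (low modes after Grimme, 1 atm) above the reactant at its lowest located minimum at ωB97M-V/def2-TZVP//B3LYP-D3(BJ)/def2-SVP in the gas phase. The standard state comes last: the harmonic free energy appears as a 3.6 kcal/mol barrier in free energy (harmonic, 1 M) above the reactant at its lowest located minimum at ωB97M-V/def2-TZVP//B3LYP-D3(BJ)/def2-SVP in the gas phase. The low-mode treatment at that standard state gives a 3.0 kcal/mol barrier in free energy (low modes after Grimme, 1 M) above the reactant at its lowest located minimum at ωB97M-V/def2-TZVP//B3LYP-D3(BJ)/def2-SVP in the gas phase.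

What about the zero of the count? Every value so far stands on the reactant at its lowest located minimum. The minimum at the reactant end of the path is a starting point of its own, and from there the step has a 2.6 kcal/mol barrier in electronic energy above the minimum at the reactant end of the path at ωB97M-V/def2-TZVP//B3LYP-D3(BJ)/def2-SVP in the gas phase.

Where does the step lead? The step shows a -55.0 kcal/mol reaction energy in electronic energy between the minima at the two ends of the path at B3LYP-D3(BJ)/def2-SVP in the gas phase. The path ends with a -62.2 kcal/mol reaction energy in electronic energy between the minima at the two ends of the path at ωB97M-V/def2-TZVP//B3LYP-D3(BJ)/def2-SVP in the gas phase.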